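The forecaster had the structures of both sides, the bonds that change, the level and the medium. It had no number from the calculation: no energy and no length.

What did those structures show? The step as drawn takes one molecule to two: `C[C:8]1=[C:7](c2c(F)c(F)c(F)c(F)c2F)[CH2:9]C[CH2:5]1>>C[C:8]1=[CH:5]C[CH:9]=[C:7]1c1c(F)c(F)c(F)c(F)c1F.[H][H]`

The step drawn here, read from left to right, is a loss of dihydrogen from a five-membered ring (a 1,4-elimination across the ring).

Which atoms take part? The reactant `C[C:8]1=[C:7](c2c(F)c(F)c(F)c(F)c2F)[CH2:9]C[CH2:5]1` is a five-membered ring with one double bond, C7-C8. C8 carries the methyl group and C7 carries the pentafluorophenyl group. C5 is bonded to C8 and C9 is bonded to C7, and one further ring carbon, a methylene, links C5 to C9. Each of these two outer ring carbons gives up one hydrogen, H5 from C5 and H9 from C9. H9-C9 and C5-H5 break, and H9-H5 forms. On the other side stand the diene `C[C:8]1=[CH:5]C[CH:9]=[C:7]1c1c(F)c(F)c(F)c(F)c1F` and dihydrogen, `[H][H]`. As drawn, C9-C7 rises to a double bond, C8-C5 rises to a double bond, and C7-C8 drops to a single bond.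

What should such a step cost, and what should its saddle point look like? The forecaster reasoned that the step would give up two strong carbon-hydrogen bonds at once. It argued that the return would be the hydrogen-hydrogen bond and the conjugation of the diene. The forecaster thought that the five-membered ring would hold the two hydrogens fairly close, and that this would help somewhat. The forecaster expected a barrier set by that balance. Both carbon-hydrogen bonds were expected to be stretched at the transition state. It guessed a length for each of them. The forecaster judged that the transition state would be central, roughly between reactant and products.

Does the path pass through any intermediate on its way from one side to the other? The path has a single stage.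

How high is the climb? What follows is free energy (harmonic, 1 M) at ωB97M-V/def2-TZVP on geometries from B3LYP-D3(BJ)/def2-SVP in the gas phase, with each barrier counted from the minimum at the reactant end of the path, wherever nothing else is named. For the step as a whole, the calculation has a reaction energy that comes to 22.6 kcal/mol in free energy (harmonic, 1 M) between the minima at the two ends of the path at ωB97M-V/def2-TZVP//B3LYP-D3(BJ)/def2-SVP in the gas phase. On the geometries optimised at B3LYP-D3(BJ)/def2-SVP, the saddle point's and those of the minima on both sides, the barrier in free energy (harmonic, 1 M) above the minimum at the reactant end of the path in the gas phase comes to 56.8 kcal/mol at B3LYP-D3(BJ)/def2-SVP, 61.8 kcal/mol at B3LYP/6-31G(d), 59.6 kcal/mol at B3LYP-D3(BJ)/6-31G(d), 61.9 kcal/mol at M06-2X/def2-TZVP and 60.8 kcal/mol at ωB97M-V/def2-TZVP. The blind forecast of 58.0 kcal/mol for the barrier in free energy (harmonic, 1 M) above the minimum at the reactant end of the path at ωB97M-V/def2-TZVP//B3LYP-D3(BJ)/def2-SVP in the gas phase proved 2.8 kcal/mol too low.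

How long are the two bonds to carbon at the saddle point? On the C9 side, the path starts from H9-C9 at 1.10 Å at the reactant end of the path and reaches H9-C9 at 1.56 Å at the transition state. The forecast of 1.45 Å for H9-C9 proved 0.11 Å too short. The C5 side begins with C5-H5 at 1.11 Å at the reactant end of the path and comes to C5-H5 at 1.59 Å at the transition state. The forecast of 1.48 Å for C5-H5 proved 0.11 Å too short. H9-C9 at the transition state, 1.56 Å, and C5-H5, 1.59 Å, are about the same. Between the two departing hydrogens, the optimised saddle point has H9-H5 at 0.98 Å at the transition state, set against H9-H5 at 0.76 Å at the product end of the path.

What do the bonds look like in electronic terms at that point? The bond orders are of Wiberg's kind, in the IAO basis and the charges are IAO charges, at B3LYP-D3(BJ)/def2-SVP. Around the four atoms at the centre of the change, the computed structure has an H9-C9 bond order of 0.40 at the transition state, a C5-H5 bond order of 0.38 and an H9-H5 bond order of 0.49. Inside the ring, the saddle point carries a C9-C7 bond order of 1.35, a C8-C5 bond order of 1.38 and a C7-C8 bond order of 1.40.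

What happens to the charges on the atoms that part company? The calculation shows H9 with a charge of 0.13 e at the reactant end of the path and then H9 with a charge of 0.01 e at the transition state. On the other departing hydrogen there is H5 with a charge of 0.12 e at the reactant end of the path and then H5 with a charge of 0.01 e at the transition state. The carbon that held H9 appears as C9 with a charge of -0.24 e at the reactant end of the path and then C9 with a charge of -0.15 e at the transition state. Its partner across the ring appears as C5 with a charge of -0.24 e at the reactant end of the path and then C5 with a charge of -0.16 e at the transition state.

Where on the way between the two ends does the saddle point stand? For the two bonds to carbon, H9-C9 has covered 58% of the way to its product bond order, and C5-H5 has covered 59% of the way to its product bond order. For the new bond, H9-H5 has covered 49% of the way to its product bond order. C5-H5 and H9-C9 are about equally far along at the transition state, and along the path C5-H5 and H9-C9 change together. The three forming and breaking bonds have made 55% of their change in bond order on average at the transition state. The blind forecast that the transition state would be central holds: the transition state is central.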